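`CS[C:5](=[S:4])[O:7][C@@H:6](C(C)(C)C)[CH3:2]`

Look at the left side and you find a tert-butyl group on C6, right beside the oxygen O7, and a methylthio group on C5: `CS[C:5](=[S:4])[O:7][C@@H:6](C(C)(C)C)[CH3:2]>>CS[C:5]([SH:4])=[O:7].CC(C)(C)[CH:6]=[CH2:2]`. The step drawn here, read from left to right, is a Chugaev elimination. What are you looking at on the left? One molecule, a methyl xanthate, with a double bond from C5 to S4 and a single bond from C5 to O7. O7 is bonded to C6, which also carries one hydrogen and the methyl carbon C2, and H2 is one of the three hydrogens on C2. What stands on the right? Two molecules. One has the methylthio group and a thiol group, S4 with the former H2, on the carbonyl carbon C5. The other is an alkene, with the tert-butyl group on C6 and C2 as a methylene end. Which bond is new? H2-S4 forms. Which are gone? H2-C2 and C6-O7 break, and H2 passes from C2 to S4. C2-C6 rises to a double bond, O7-C5 rises to a double bond, and C5-S4 drops to a single bond. What do the reacting atoms make up at the transition state? A ring of six atoms: H2, S4, C5, O7, C6 and C2. One set of geometries, optimised at B3LYP-D3(BJ)/def2-SVP, serves both levels; reaction energies are differences between the separate, relaxed molecules of the two sides; electronic energies in the gas phase are used throughout. This step's reaction energy is 13.1 kcal/mol at M06-2X/def2-TZVP and 12.0 kcal/mol at ωB97M-V/def2-TZVP, a shift of -1.1 kcal/mol. Within the class, over 148 counted steps, the same change of level shifts the reaction energy by -0.8 kcal/mol in the median, by -1.5 kcal/mol to -0.3 kcal/mol in eight of ten; this step, one of those counted, lies inside that span. Given a further step of the class, take 0.8 kcal/mol off the value at M06-2X/def2-TZVP, and the result estimates that step's reaction energy at ωB97M-V/def2-TZVP, give or take 0.7 kcal/mol, that span's farthest reach from its median; that margin is on the change of level alone. Worked on this step, 13.1 kcal/mol less 0.8 kcal/mol makes 12.3 kcal/mol, where ωB97M-V/def2-TZVP gives 12.0 kcal/mol, a gap of 0.3 kcal/mol, inside the margin.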